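`C[C@@H]1[C@H]2[C@@H]1[CH2:4][O:6]2`

Question: in the step drawn here, which bonds change at the methylene group of the bicyclic ether, and what correction does the barrier of that step take?

Read from the structures, C4 is a methylene carbon carrying H4a and H4b, with the ether oxygen O6 on one side and a ring methine carbon on the other, and O6 is bonded onward to a second ring methine carbon: `C[C@@H]1[C@H]2[C@@H]1[CH2:4][O:6]2>>C[C@@H]1[C@H]2[C@@H]1[C-:4]=[O+:6]2.[H][H]`.

A class here gathers steps in which the same bonds change; in this step a hydrogen-hydrogen bond forms, two carbon-hydrogen bonds break and a carbon-oxygen single bond becomes a double bond; its fellow members are steps that start from one molecule, from two public data sets, recomputed here.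

Membership goes by the changing bonds and by which of them share an atom, not by what else the molecule bears; the largest member has 8 non-hydrogen atoms.

The reactant `C[C@H]1[C@H]2[CH2:4][O:6][C@@H]12` has five carbon atoms and one oxygen atom. A three-membered carbon ring shares one carbon-carbon bond with a four-membered ring that holds the oxygen, and the two shared atoms are the methine carbons just named. The third carbon of the three-membered ring bears the methyl group and one hydrogen, and it lies two bonds from C4. In the step, C4-H4a and C4-H4b break and H4a-H4b forms, which gives the hydrogen molecule `[H][H]`. At the saddle point three of the four reacting atoms form a ring, and the fourth lies outside it. C4-O6 rises to a double bond in the product `C[C@H]1[C@H]2[C-:4]=[O+:6][C@@H]12`, where C4 bears a formal negative charge and no hydrogen, and O6 bears a formal positive charge.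

The two barriers are taken from the minimum at the reactant end of the path; one level serves throughout, B3LYP-D3(BJ)/def2-SVP, for geometries and harmonic frequencies too; free energies are for an ideal gas at 1 atm, 298.15 K; in this class one molecule passes through the saddle point.

A free energy of activation holds more than the electronic barrier: the changes in zero-point energy and thermal enthalpy, and the entropy change times minus the temperature.

This step's barrier: 88.0 kcal/mol in electronic energy, 80.6 kcal/mol in free energy; the correction is -7.4 kcal/mol.

Taken alone the entropy term amounts to -0.5 kcal/mol; with one molecule, translation is kept and rotation nearly so, and what changes is vibration.

In the 64 steps counted for this class the median correction is -6.5 kcal/mol, four in five from -7.2 kcal/mol to -6.1 kcal/mol; this step's correction lies under that range.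

To estimate a further step of this class, take 6.5 kcal/mol off its electronic barrier and expect to be within 0.7 kcal/mol, as for at least four in five counted steps.

Checked on this step itself: 81.5 kcal/mol from the rule, 80.6 kcal/mol from the calculation, a distance of 0.9 kcal/mol, outside the margin.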